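`C[N:6](N)[CH2:3][N:9](N)[CH2:2]N`

Reading off the bonds to be made and broken at C2, C3, N6 and N9 starts from the labelled reaction `C[N:6](N)[CH2:3][N:9](N)[CH2:2]N>>N[N:9]=[CH2:3].C[N:6](N)[CH2:2]N`. What changes in this step is this: a carbon-nitrogen bond forms, two carbon-nitrogen bonds break and a carbon-nitrogen single bond becomes a double bond; the class of this step holds steps that start from one molecule, taken from a public data set and computed anew, that share one pattern of such changes with it. The class takes in which changing bonds share an atom and leaves out all else in a structure; in size the members go up to 10 non-hydrogen atoms. The reactant `C[N:6](N)[CH2:3][N:9](N)[CH2:2]N` is one open chain. C3 is a methylene carbon between N6 and N9, and C2 is a methylene carbon between N9 and a terminal amino group. N6 bears a methyl group and an amino group as well as C3. N9 bears an amino group as well as C3 and C2. Both nitrogens are neutral, each with three bonds to atoms other than hydrogen. C2-N6 forms, which attaches C2 and its amino group to N6. C2-N9 breaks and C3-N6 breaks, and the chain comes apart into two molecules. C3-N9 rises to a double bond. At the saddle point the reacting atoms C2, N6, C3 and N9 form a ring of four atoms. The new double bond stands in `N[N:9]=[CH2:3]`, where C3 is a methylene end and N9 bears only C3 and its amino group. The new single bond stands in `C[N:6](N)[CH2:2]N`, where N6 bears the methyl group, the amino group and C2, and C2 lies between N6 and a terminal amino group. The two barriers told here count from the minimum at the reactant end of the path; in this class one molecule passes through the saddle point; all at B3LYP-D3(BJ)/def2-SVP, geometries and harmonic frequencies too, as an ideal gas at 298.15 K and 1 atm. A free energy of activation holds more than the electronic barrier: the changes in zero-point energy and thermal enthalpy, and the entropy change times minus the temperature. For this step the calculation gives 60.7 kcal/mol in electronic energy and 55.9 kcal/mol in free energy: its correction is -4.8 kcal/mol. The entropy term alone comes to -0.1 kcal/mol: a single molecule keeps its translation and nearly all its rotation on the way to the saddle point. In the 156 steps counted for this class the median correction is -1.9 kcal/mol, four in five from -3.6 kcal/mol to -0.6 kcal/mol; this step's correction lies under that range. An estimate for a further step of the class: its electronic barrier with 1.9 kcal/mol taken off, give or take 1.7 kcal/mol; at least four counted steps in five bear that out. Applied here the rule yields 58.8 kcal/mol, the calculation 55.9 kcal/mol; that leaves 2.9 kcal/mol, which is outside the margin. This step's electronic barrier is better taken from ωB97M-V/def2-TZVP, which on the same geometries gives 68.4 kcal/mol.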